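The forecaster could see the drawn structures, the list of bonds that change, and the method and medium to be used. It could see no energy, no length and no charge from the calculation. The reaction is `CC(C)=C(C)C[CH:7]=[O:6].[H][H]>>CC(C)=C(C)C[CH2:7][OH:6]`, and partner A is `[H][H]`, which bears Ha and Hb, and partner B is `CC(C)=C(C)C[CH:7]=[O:6]`, which bears O6 and C7. Read off the drawing, the job is plain enough. C7-Ha forms, O6-Hb forms, Hb-Ha breaks, and C7-O6 drops to a single bond. The aldehyde carbon C7 carries one hydrogen and a methylene group. Beyond that methylene sits a carbon-carbon double bond with methyl groups on it, and it takes no part in the bonds that change. The four reacting atoms close a ring of four atoms at the transition state.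

From this the forecaster reasoned toward a barrier. It thought that a hydrogen molecule gives itself up reluctantly in a four-centre arrangement, since all four atoms would have to bend into poor overlap at once. The forecaster judged that the distant double bond, cut off by the methylene group, could do nothing to ease the developing charges. It reasoned that the alkyl chain would make the aldehyde slightly poorer at taking up hydrogen than the simplest aldehyde, so the barrier should come out very high. The forecaster argued that energy must be spent on stretching the hydrogen molecule before the new bonds pay anything back, so the saddle point should lie late. It expected Hb-Ha to be strongly stretched there. It also expected O6-Hb to be already fairly short, since the forecaster thought that a bond to the polar oxygen would form readily.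

Now to what the calculation gives, starting with the geometry of the four-membered ring. The hydrogen molecule begins with Hb-Ha measuring 0.76 Å at the reactant end of the path, and the optimised saddle point has Hb-Ha measuring 1.02 Å at the transition state. On that stretch: the forecast of 1.05 Å for Hb-Ha was 0.03 Å too long, which counts as a hit. The bond to oxygen comes next. At the saddle point the computed structure shows O6-Hb measuring 1.37 Å, on its way to O6-Hb measuring 0.97 Å at the product end of the path. The blind forecast of 1.35 Å for O6-Hb at the transition state was 0.02 Å too short, which counts as a hit. The remaining new bond appears as C7-Ha measuring 1.49 Å.

Lengths alone do not tell how much bonding has changed hands, and for that a convention is needed: the charges are IAO charges and the bond orders are of Wiberg's kind, in the IAO basis, at B3LYP-D3(BJ)/def2-SVP. By this count, Hb-Ha has made 73% of its change in bond order at the transition state. For the bond to carbon, C7-Ha has made 40% of its change in bond order, and for the bond to oxygen, O6-Hb has made 21% of its change in bond order. Over the set, the three forming and breaking bonds have made 45% of their change in bond order on average. As to where the saddle point lies along the way, the blind forecast that the transition state would be late does not hold: this is a central transition state. The calculation also finds that the path runs in one stage.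

What is left is the height of the climb, and here the bookkeeping has to be fixed: barriers are counted from the separated molecules; unless something else is named they are given in electronic energy, in the gas phase, at M06-2X/def2-TZVP//B3LYP-D3(BJ)/def2-SVP. Two other methods were tried on the same geometries. One yields a 66.1 kcal/mol barrier in electronic energy above the separated molecules at B3LYP-D3(BJ)/def2-SVP in the gas phase. Another yields a 66.6 kcal/mol barrier in electronic energy above the separated molecules at ωB97M-V/def2-TZVP//B3LYP-D3(BJ)/def2-SVP in the gas phase. The third method comes to a 67.3 kcal/mol barrier in electronic energy above the separated molecules at M06-2X/def2-TZVP//B3LYP-D3(BJ)/def2-SVP in the gas phase. For this number, the blind forecast of 78.0 kcal/mol for the barrier in electronic energy above the separated molecules at M06-2X/def2-TZVP//B3LYP-D3(BJ)/def2-SVP in the gas phase was 10.7 kcal/mol too high.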